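Two bonds have to be made in `[CH:7]#[N+:6][CH2-:4].C[C:8](C)=[CH:1]C=O>>C[C:8]1(C)[CH:7]=[N:6][CH2:4][C@@H:1]1C=O`: C7-C8 and C4-C1. As drawn, from left to right, this step is a 1,3-dipolar cycloaddition of a nitrile ylide to an alkene. The nitrile ylide is an open chain of three heavy atoms: C7 carries one hydrogen and is triply bonded to N6, which bears the formal positive charge, and C4 is a methylene end with the formal negative charge. The alkene partner is an unsaturated aldehyde: C8 carries two methyl groups and is doubly bonded to C1, which carries one hydrogen and the aldehyde group. No bond breaks: C8-C1 drops to a single bond, and C7 and N6 are joined by a double bond on the product side. The product is a cyclic imine, a neutral five-membered ring with one nitrogen atom. In this ring C1 is a stereocentre, and C8 bears no hydrogen. Reaction energies are differences between the separate, relaxed molecules of the two sides; the geometries come from B3LYP-D3(BJ)/def2-SVP and stay the same at both levels; the comparison is of electronic energies in the gas phase. The reaction energy of this step is -68.1 kcal/mol at M06-2X/def2-TZVP, -71.5 kcal/mol at ωB97M-V/def2-TZVP: a shift of -3.4 kcal/mol. Within the class, over 262 counted steps, the median shift is -3.8 kcal/mol, with eight of ten between -4.3 kcal/mol and -3.4 kcal/mol; among those counted, this step lies at the upper end of that span. As to a further step of the class, the estimate of the reaction energy at ωB97M-V/def2-TZVP is the value at M06-2X/def2-TZVP less 3.8 kcal/mol, with a margin of 0.5 kcal/mol, that span's farthest reach from its median; it is the shift's spread that the margin measures: how near either level comes to the true value is another matter. On this step: -68.1 kcal/mol less 3.8 kcal/mol gives -71.9 kcal/mol; at ωB97M-V/def2-TZVP the calculation gives -71.5 kcal/mol; the difference, 0.4 kcal/mol, is inside the margin.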